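Which bonds have to be made and broken in `CC(=O)/[CH:4]=[N+:3](/C)[O-:8].C[C:1]([N+](=O)[O-])=[CH2:9]>>CC(=O)[C@H:4]1[N:3](C)[O:8][C@@:1](C)([N+](=O)[O-])[CH2:9]1`?

Two bonds have to be made, C4-C9 and O8-C1. The step drawn here, read from left to right, is a 1,3-dipolar cycloaddition of a nitrone to an alkene. The nitrone carries a double bond C4-N3, with a formal positive charge on N3 and a formal negative charge on O8. N3 also bears a methyl group, and C4 bears one hydrogen and an acetyl group. The alkene has its double bond between C9 and C1: C9 is a methylene end, and C1 bears a methyl group and a nitro group. No bond breaks as drawn. C4-N3 drops to a single bond, and C9-C1 drops to a single bond. The product is a ring of five atoms, running N3, O8, C1, C9, C4 and back to N3, and N3 and O8 carry no formal charge in it. C1 is now bonded to O8, C9, the methyl group and the nitro group, and the product is drawn with a defined configuration at both C1 and C4. At the saddle point the reacting atoms form a ring of five atoms; the shape there is exo, with nitro as the reference group, and s-trans at the carbonyl group on C4.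

A solvent model enters by single points alone, on the geometries optimised in the gas phase; one level serves throughout, B3LYP-D3(BJ)/def2-SVP, and the energies are electronic; the zero of every barrier is the separated molecules. In the gas phase this step's barrier is 5.3 kcal/mol; in a conductor-like polarizable continuum model of toluene it is 6.1 kcal/mol; that makes a shift of +0.8 kcal/mol. Looking at all 489 counted steps of this class, eight of ten shifts lie from +0.9 kcal/mol to +2.4 kcal/mol, around a median of +1.6 kcal/mol; this step belongs to those counted and lies below that span. Turning to a further step of this class, its barrier in the gas phase plus 1.6 kcal/mol stands for the one in the conductor-like model of toluene; the margin on that is 0.8 kcal/mol (so far does the span reach from its median); the margin is on the shift alone, not on how true the continuum model is. Taking this step as the case, 5.3 kcal/mol plus 1.6 kcal/mol is 6.9 kcal/mol; the calculation in the conductor-like model of toluene gives 6.1 kcal/mol; the gap, 0.8 kcal/mol, lies inside the margin; the barrier in the gas phase, left as it is, lies just as far from the value computed in the conductor-like model of toluene, 0.8 kcal/mol; the margin goes by the span's longer side, so a step past the end that lies nearer the median may still be inside it.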